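Student: What happens when these two molecules meet, `C=C/[CH:9]=[N+:7](\C)[CH2-:2].C[C:6]#[C:1]CO>>C=C[C@@H:9]1[N:7](C)[CH2:2][C:6](C)=[C:1]1CO`, and how high is the barrier on the way?

Tutor: Let us start with the bonds that have to be made and broken. Two bonds form, C9-C1 and C2-C6, and no bond is drawn as breaking outright. C9-N7 drops to a single bond, and C1-C6 is drawn triple on the left and double on the right.

As drawn, from left to right, this step is a 1,3-dipolar cycloaddition of an azomethine ylide to an alkyne.

Now read the left side atom by atom. In `C=C/[CH:9]=[N+:7](\C)[CH2-:2]`, N7 carries a formal positive charge and a methyl group, C2 is a methylene end with a formal negative charge, and C9 is joined to N7 by a double bond and bears a vinyl group. In `C[C:6]#[C:1]CO`, C1 and C6 share the triple bond; C6 bears a methyl group and C1 a hydroxymethyl group. On the right, `C=C[C@@H:9]1[N:7](C)[CH2:2][C:6](C)=[C:1]1CO` has a five-membered ring made of C9, N7, C2, C6 and C1, and the formal charges are gone. So C9 ends up joined to C1, and C2 to C6, at the two ends of the former triple bond.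

That is as far as the drawing takes us, and the rest needs the calculation. Two conventions come with its numbers. Unless something else is named, an energy here is an electronic energy at B3LYP-D3(BJ)/def2-SVP in the gas phase and a barrier is counted from the complex of the two partners. Also, the bond orders are of Wiberg's kind, in the IAO basis.

Where does the transition state lie? The transition state is reached at 27% of the stretch of the path in which the bonds change.

The atoms to watch are C9 and C1 on one side and C2 and C6 on the other. In the calculation, the point at 27% of the stretch of the path in which the bonds change has an electronic energy at B3LYP-D3(BJ)/def2-SVP in the gas phase of 5.2 kcal/mol above the complex of the two partners, with 2.58 Å for C9-C1 (bond order 0.17), 2.35 Å for C2-C6 (0.25).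

How far have the two forming bonds come there? Early or late is judged here by the bond orders: on average the two forming bonds have come 20% of their way at the transition state (early under 40%, late over 60%), which makes it early; the place on the way, in per cent of the stretch, is a second measure.

How high is the barrier? Computed along this path, the climb comes out as a barrier that comes to 5.2 kcal/mol above the complex of the two partners, in electronic energy at B3LYP-D3(BJ)/def2-SVP in the gas phase. Beside it stands a barrier that comes to 6.0 kcal/mol above the complex of the two partners, in electronic energy at ωB97M-V/def2-TZVP//B3LYP-D3(BJ)/def2-SVP in the gas phase.

The path has a single stage.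

Now go back to the same four atoms, C9, C1, C2 and C6, further along. Here the point at 100% of the stretch of the path in which the bonds change has an electronic energy at B3LYP-D3(BJ)/def2-SVP in the gas phase of 49.6 kcal/mol below the complex of the two partners, with 1.62 Å for C9-C1 (bond order 0.92), 1.54 Å for C2-C6 (0.98).

At 100% of that stretch the path is not yet at its end: the energy there lies 19.6 kcal/mol above the minimum at the product end of the path. The calculation gives a reaction energy that comes to -69.2 kcal/mol between the minima at the two ends of the path, in electronic energy at B3LYP-D3(BJ)/def2-SVP in the gas phase.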